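Start with what the forecaster could see, and what was hidden. It had the open chain `C[C:3](=[C:7](O)O)/[C:2](O)=[CH:5]\C` and the ring `C[C:3]1=[C:2](O)[CH:5](C)[C:7]1(O)O`, the list of bonds that change, and the method. It had no number from the calculation.

What do the drawings tell you? C5, C2, C3 and C7 make a chain of four carbons with two double bonds. C7 carries two hydroxyl groups, C2 carries one, and C3 and C5 each carry a methyl group. In the product C7-C5 is a new bond, so a ring of four atoms closes. C7-C3 drops to a single bond, C2-C5 drops to a single bond, and C2-C3 rises to a double bond.

How did the forecaster get from there to a barrier? The forecaster reasoned that the two end carbons would have to twist toward each other while their groups swing past one another. It reasoned that turning C7 into a saturated carbon with two hydroxyl groups should be welcome, and that this should pull the barrier down. The forecaster thought that the groups on C2, C3 and C5 would work the other way, and that the small ring would add to the cost. The forecaster concluded that the barrier should stay high even after the help from C7.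

And the geometry? The forecaster pictured the ends still apart at the saddle point, and it expected C7-C5 there to lie between the separation in the folded chain and the length of the finished bond. The forecaster judged that the transition state should therefore be central.

Now to the calculation. On the course of the path, the path has a single stage. The calculation gives C7-C5 at 2.27 Å at the transition state, and in the ring it gives C7-C5 at 1.60 Å at the product end of the path. A word on definitions: the charges are IAO charges and the bond orders are of Wiberg's kind, in the IAO basis, at B3LYP-D3(BJ)/def2-SVP. With that, C7-C5 has made 43% of its change in bond order at the transition state. The calculation also gives a bond order of 1.46 for C2-C3 and a bond order of 1.18 for C7-C3.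

How high is the climb? The convention comes before the number: unless something else is named, an energy here is an electronic energy at M06-2X/def2-TZVP on geometries from B3LYP-D3(BJ)/def2-SVP in the gas phase, and a barrier is counted from the minimum at the reactant end of the path. The calculation gives a barrier of 46.5 kcal/mol in electronic energy above the minimum at the reactant end of the path at M06-2X/def2-TZVP//B3LYP-D3(BJ)/def2-SVP in the gas phase. For the ring against the chain it gives a reaction energy of 9.9 kcal/mol in electronic energy between the minima at the two ends of the path at M06-2X/def2-TZVP//B3LYP-D3(BJ)/def2-SVP in the gas phase.

Now go through the items one at a time. On the length of the new bond, the blind forecast of 2.15 Å for C7-C5 at the transition state came out 0.12 Å too short, which counts as a hit. On the place of the saddle point, the blind forecast that the transition state would be central holds: the saddle point is central. On the barrier, the blind forecast of 36.0 kcal/mol for the barrier in electronic energy above the minimum at the reactant end of the path at M06-2X/def2-TZVP//B3LYP-D3(BJ)/def2-SVP in the gas phase came out 10.5 kcal/mol too low.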